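`N[CH:9]=[O:5].N/[CH:1]=[CH:6]\N`

Four atoms carry all the change at the saddle point: C9, O5, C1 and C6 stand there in a ring of four. Two of them come from the amide `N[CH:9]=[O:5]`, whose carbon C9 is double-bonded to O5. The other two come from the alkene `N/[CH:1]=[CH:6]\N`, where C1 and C6 share a double bond and each bears an amino group. In the product `N[C@H:9]1[O:5][C@H:1](N)[CH:6]1N` the two molecules are joined at both ends. C9-C6 forms and O5-C1 forms. C9-O5 drops to a single bond, and C6-C1 drops to a single bond as well. The whole step reads `N[CH:9]=[O:5].N/[CH:1]=[CH:6]\N>>N[C@H:9]1[O:5][C@H:1](N)[CH:6]1N`.

As someone who makes compounds and only reads calculations, I ask two plain things. How high is the climb to that four-atom ring? And how much does the answer move when the same structures are scored at another level?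

For the bookkeeping, barriers are counted from the separated molecules; unless something else is named they are given in electronic energy, in the gas phase, at B3LYP-D3(BJ)/def2-SVP. On its own geometries the calculation gives a 36.4 kcal/mol barrier in electronic energy above the separated molecules at B3LYP-D3(BJ)/def2-SVP in the gas phase.

What remains when the dispersion correction is taken away and everything else is kept? The calculation then gives a 41.4 kcal/mol barrier in electronic energy above the separated molecules at B3LYP/def2-SVP//B3LYP-D3(BJ)/def2-SVP in the gas phase. For the correction itself, the calculation finds that at B3LYP-D3(BJ)/def2-SVP, in electronic energy, the D3(BJ) dispersion term lowers the barrier, counted from the separated molecules, by 5.0 kcal/mol.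

Next comes the level with a different name in both of its parts, again applied to the same optimised structures. Here the calculation gives a 36.4 kcal/mol barrier in electronic energy above the separated molecules at ωB97M-V/def2-TZVP//B3LYP-D3(BJ)/def2-SVP in the gas phase. Set against the starting value, the calculation finds that in electronic energy in the gas phase, the change from B3LYP-D3(BJ)/def2-SVP to ωB97M-V/def2-TZVP//B3LYP-D3(BJ)/def2-SVP moves the barrier, counted from the separated molecules, by 0.0 kcal/mol, which counts as about the same.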